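Start with what the forecaster could see, and what it could not. It had the two drawn structures, `COC[C:9]([S:6][CH2:7][CH:8]=[CH2:4])=[CH2:1]` and `COC[C:9](=[S:6])[CH2:1][CH2:4][CH:8]=[CH2:7]`, the list of bonds that change, the boat shape asked about, and the method. It had no number from any calculation.

What do the drawings alone tell you? In the reactant S6 joins C9 to C7. C9 carries a double bond to C1 and also the methoxymethyl group. C7 sits next to C8, and C8 carries a double bond to C4. In the product C1-C4 is a new bond and S6-C7 is lost. C9-S6 rises to a double bond, and so does C7-C8. C1-C9 drops to a single bond, and C8-C4 does the same. Count the reacting atoms: S6, C7, C8, C4, C1 and C9, a ring of six atoms at the transition state, here in the boat arrangement.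

Now the reasoning. The forecaster pictured a pericyclic shift through a single transition state. It reasoned that sulfur is large and soft and that its link to C7 is long and weak beside an oxygen analogue. From this the forecaster expected the breaking bond to be stretched a good way at the transition state, while the forming carbon-carbon contact should still be fairly long. The forecaster thought that a thioketone is stabilised less than a carbonyl group would be, so the driving force should be limited. On that ground it expected a transition state near the middle of the path. The methoxymethyl group was thought to matter little for the barrier. The forecaster argued that the boat should suffer from eclipsing and from closeness of the methylene ends at C1 and C4. It expected the boat to lie some way above the chair, and that set its guess for the barrier.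

Then you turn to the calculation. Where do the two ends of the ring stand at the saddle point? Take the carbon end, where the optimised structure has C1-C4 measuring 2.20 Å at the transition state. On this distance, the forecast of 2.35 Å for C1-C4 is 0.15 Å longer than the calculated value and counts as a hit. For reference, the finished bond appears as C1-C4 measuring 1.54 Å at the product end of the path.

And the sulfur end? It starts with S6-C7 measuring 1.84 Å at the reactant end of the path, and the saddle point shows S6-C7 measuring 2.43 Å at the transition state. The forecast of 2.45 Å for S6-C7 is 0.02 Å longer than the calculated value and counts as a hit.

How much bonding do these lengths carry? A word on the bookkeeping: the bond orders are of Wiberg's kind, in the IAO basis and the charges are IAO charges, at B3LYP-D3(BJ)/def2-SVP. The analysis assigns a C1-C4 bond order of 0.39 at the transition state and an S6-C7 bond order of 0.41. Around the rest of the ring you find a C9-S6 bond order of 1.39, a C7-C8 bond order of 1.48 and a C1-C9 bond order of 1.48. The remaining link has a C8-C4 bond order of 1.45. In terms of progress, C1-C4 has covered 39% of the way to its product bond order, and S6-C7 has covered 58% of the way to its product bond order. Over the pair, the two forming and breaking bonds have made 49% of their change in bond order on average, and the computed measure of evenness is a synchronicity of 0.80 at the transition state. Along the whole course, the path runs in one stage. As to where on the path the saddle point lies, the blind forecast that the transition state would be central holds: the transition state is central.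

What about sulfur's charge? The analysis has S6 with a charge of 0.13 e at the reactant end of the path and then S6 with a charge of -0.07 e at the transition state.

Only the energies remain, and they need a convention: the level is ωB97M-V/def2-TZVP//B3LYP-D3(BJ)/def2-SVP in the gas phase and the energies are given in electronic energy, unless something else is named; a barrier is counted from the minimum at the reactant end of the path. Between its two ends the step has a reaction energy of -4.3 kcal/mol in electronic energy between the minima at the two ends of the path at ωB97M-V/def2-TZVP//B3LYP-D3(BJ)/def2-SVP in the gas phase. How high is the climb through the boat? The calculation finds a barrier of 29.2 kcal/mol in electronic energy above the minimum at the reactant end of the path at ωB97M-V/def2-TZVP//B3LYP-D3(BJ)/def2-SVP in the gas phase. Set against it, the blind forecast of 30.0 kcal/mol for the barrier in electronic energy above the minimum at the reactant end of the path at ωB97M-V/def2-TZVP//B3LYP-D3(BJ)/def2-SVP in the gas phase lies 0.8 kcal/mol over the calculated value and counts as a hit.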